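`COC(OC)[C@:8]1(F)[CH:5]=[CH:6][C:7]1=O`

Take the reactant as drawn and start with its substituents. C8 carries a fluorine and a dimethoxymethyl group, which is a carbon bearing two methoxy groups and one hydrogen. C7, bonded to C8, is a carbonyl carbon. C5, on the other side of C8, bears one hydrogen and is double-bonded to C6, which also bears one hydrogen and is bonded to C7. The reactant is built on a ring of four carbon atoms. Here is the step as drawn: `COC(OC)[C@:8]1(F)[CH:5]=[CH:6][C:7]1=O>>COC(OC)/[C:8](F)=[CH:5]\[CH:6]=[C:7]=O`. As drawn, from left to right, this step is an electrocyclic ring opening of a cyclobutenone to a vinylketene.

What has to happen to get from the left side of the arrow to the right? C7-C8 breaks. C7-C6 rises to a double bond, C5-C8 rises to a double bond, and C6-C5 drops to a single bond. Look at the right-hand side: the ring is gone, and a chain runs from the dimethoxymethyl group through C8, C5 and C6 to C7 and its oxygen. The fluorine stays on C8, and C7 now carries two double bonds.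

What would you expect from these structures alone? Here is what a forecaster reasoned from them. The forecaster reasoned that cleavage of C7-C8 should be the only real event, with the two ring ends twisting as it goes. It concluded that one transition state should carry the whole change in a single stage. The forecaster argued that the fluorine on C8 should turn outward during the twist, and that this sense of turning should ease the opening. The dimethoxymethyl group was thought to accept some density at C8 and ease the opening a little further. The forecaster reasoned that release of the four-membered ring should pay for much of the bond loss. The forecaster inferred a definite figure for the barrier from these arguments. The forecaster judged the step to be close to thermoneutral, and it concluded that the transition state should be central.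

Now let us walk the path. What follows is electronic energy at B3LYP-D3(BJ)/def2-SVP in the gas phase wherever nothing else is named, with each barrier counted from the minimum at the reactant end of the path. Bond orders are Wiberg bond orders in the IAO basis and charges are IAO charges.

Which bond deserves your eye along the way? Start with the one that must go. At which point of the stretch does it pass its midpoint? C7-C8 is half changed at 62% of the stretch of the path in which the bonds change. And where does the transition state stand? The transition state lies at 69% of that stretch. Stop at that point and check the breaking bond: at 69% of the stretch of the path in which the bonds change the electronic energy at B3LYP-D3(BJ)/def2-SVP in the gas phase is 23.8 kcal/mol above the minimum at the reactant end of the path, with C7-C8 at 2.15 Å (bond order 0.36).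

So how high is the climb? The calculation gives a barrier of 23.8 kcal/mol in electronic energy above the minimum at the reactant end of the path at B3LYP-D3(BJ)/def2-SVP in the gas phase. Beside it stands a barrier of 27.8 kcal/mol in electronic energy above the minimum at the reactant end of the path at ωB97M-V/def2-TZVP//B3LYP-D3(BJ)/def2-SVP in the gas phase.

For the height, the blind forecast of 27.0 kcal/mol for the barrier in electronic energy above the minimum at the reactant end of the path at B3LYP-D3(BJ)/def2-SVP in the gas phase lies 3.2 kcal/mol over the calculated value. As for the place of the saddle point, the blind forecast that the transition state would be central does not hold: judged by how far the bond changes have come, the transition state is late. The forecast that the path would run in one stage holds: the path runs in one stage.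

Then walk on along the path and look at the same bond once more. At 97% of the stretch of the path in which the bonds change the electronic energy at B3LYP-D3(BJ)/def2-SVP in the gas phase is 16.4 kcal/mol above the minimum at the reactant end of the path, with C7-C8 at 2.44 Å (bond order 0.11). The point at 97% of that stretch is not the path's end: its energy stands 24.4 kcal/mol above the minimum at the product end of the path. The step comes out with a -8.0 kcal/mol reaction energy in electronic energy between the minima at the two ends of the path at B3LYP-D3(BJ)/def2-SVP in the gas phase.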